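Notes to self, starting from `C[NH:4][CH2:1][CH:5]=[O:9]` as drawn. The nitrogen N4 carries a methyl group and the hydrogen H4, and its third bond goes to the methylene carbon C1. Next to C1 sits the aldehyde carbon C5, which holds the hydrogen H5 and the double-bonded oxygen O9. The amine hydrogen and the aldehyde group therefore stand on either side of one methylene.

Both rival paths share a core: C1-C5 breaks, N4-H4 breaks, and C1-N4 rises to a double bond. Both end in the imine `[CH2:1]=[N:4]C`. The fork is the fate of H4.

Path 2 reads `C[NH:4][CH2:1][CH:5]=[O:9]>>[O+:9]#[C-:5].C[N:4]=[CH2:1].[H][H]`. Here H4-H5 forms and C5-H5 breaks as well, so three bonds break and one forms. C5-O9 rises to a triple bond, and the fragments beside the imine are carbon monoxide, `[C-]#[O+]`, and the hydrogen molecule, `[H][H]`. At its transition state five of the six named atoms form a ring, and a bond that changes lies outside that ring.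

Path 1 reads `C[NH:4][CH2:1][CH:5]=O>>C[N:4]=[CH2:1].O=[CH2:5]`. Here C5-H4 forms, so H4 lands on C5 and the second product is formaldehyde, `C=O`. Two bonds break and one forms. The reacting atoms at its transition state form a ring of four atoms.

From these drawings the forecaster reasoned that the small ring of path 1 would hold H4 at a poor angle. It reasoned that C5 would still be a reasonable landing place for that hydrogen. The forecaster thought that path 2 would have to bring two hydrogens together and break two strong bonds at once. It argued that extruding dihydrogen from an aldehyde carbon would be very costly even with C1-C5 left intact. The forecaster expected that path 1 would have the lower barrier, by a definite gap.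

What follows is electronic energy at ωB97M-V/def2-TZVP on geometries from B3LYP-D3(BJ)/def2-SVP in the gas phase wherever nothing else is named, with each barrier counted from the minimum at the reactant end of the path. The blind forecast that path 1 would have the lower barrier does not hold: the barrier in electronic energy above the minimum at the reactant end of the path at ωB97M-V/def2-TZVP//B3LYP-D3(BJ)/def2-SVP in the gas phase on path 2, 70.1 kcal/mol, is lower than that on path 1, 84.0 kcal/mol. As for the margin, the blind forecast of 18.0 kcal/mol for the gap by which path 1 would lie below the other, both barriers taken in electronic energy above the minimum at the reactant end of the path at ωB97M-V/def2-TZVP//B3LYP-D3(BJ)/def2-SVP in the gas phase, came out 31.9 kcal/mol too large.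

Now the geometry of the two saddle points. By bond order is meant the Wiberg bond order in the IAO basis, by charge the IAO charge, at B3LYP-D3(BJ)/def2-SVP. The optimised structure on the route to carbon monoxide has 0.96 Å for H4-H5 and 1.66 Å for C5-H5 and 1.35 Å for N4-H4 and 2.16 Å for C1-C5 at the transition state of path 2. At the transition state of path 2, C5-H5 is further along than H4-H5. The two hydrogens in the making of the new molecule appear as H5 with a charge of -0.08 e at the transition state of path 2 and H4 with a charge of 0.12 e.

Turning to the four-atom ring, the optimised structure has 1.22 Å for C5-H4 and 1.67 Å for N4-H4 and 1.65 Å for C1-C5 at the transition state of path 1. N4-H4 is further along than C1-C5 at the transition state of path 1, and at the transition state of path 1, C1-C5 is less advanced than C5-H4. The ring holds H4 with a charge of 0.13 e at the transition state of path 1 and C5 with a charge of 0.08 e.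

Setting the two paths side by side, path 2 is favoured over path 1, of the paths computed. In numbers, the barrier in electronic energy above the minimum at the reactant end of the path at ωB97M-V/def2-TZVP//B3LYP-D3(BJ)/def2-SVP in the gas phase of path 2 lies 13.9 kcal/mol below that of path 1. On position along the reaction coordinate, the transition state is central in both paths.

The far ends of the paths are the next thing to note down: the reaction energy in electronic energy between the minima at the two ends of the path at ωB97M-V/def2-TZVP//B3LYP-D3(BJ)/def2-SVP in the gas phase on path 1, 21.4 kcal/mol, is lower than that on path 2, 28.2 kcal/mol.

Last, the barriers from the method that supplied the geometries. Path 2 has a 65.7 kcal/mol barrier in electronic energy above the minimum at the reactant end of the path at B3LYP-D3(BJ)/def2-SVP in the gas phase on path 2. Path 1 has a 79.1 kcal/mol barrier in electronic energy above the minimum at the reactant end of the path at B3LYP-D3(BJ)/def2-SVP in the gas phase on path 1.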